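A: Here is the starting molecule, `CC(=O)O/[C:4]([CH:1]=[CH2:10])=[CH:5]/[CH:3]=[CH:9]\[CH3:8]`. C8 is a methyl carbon at the end of the chain, joined to C9 and carrying H8. C4 is the substituted carbon: it bears the ester oxygen and the vinyl group C1-C10, and it is double-bonded to C5. C3 stands between C5 and C9, and it is double-bonded to C9.

B: Which carbons take H8 from C8?

A: The calculation follows two paths from this one molecule. One is the one-five hydrogen shift to Z-alkene, `C=C/[C:4](OC(C)=O)=[CH:5]\[CH:3]=[CH:9]/[CH3:8]>>C=C[C@@H:4](OC(C)=O)/[CH:5]=[CH:3]\[CH:9]=[CH2:8]`. H8-C8 breaks and H8-C4 forms. C8-C9 rises to a double bond, and so does C3-C5, while C9-C3 and C5-C4 each drop to a single bond. The product, `[CH2:8]=[CH:9]/[CH:3]=[CH:5]\[C@@H:4](C=C)OC(C)=O`, has the ester oxygen, the vinyl group and H8 all on C4.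

B: And the vinyl group stays as drawn on that path?

A: Yes, its double bond appears on both sides of the drawing. The vinyl group takes part in the other path, the one-seven hydrogen shift to EZ-alkenes, `CC(=O)O/[C:4]([CH:1]=[CH2:10])=[CH:5]/[CH:3]=[CH:9]\[CH3:8]>>CC(=O)O[C:4](=[CH:1]/[CH3:10])/[CH:5]=[CH:3]\[CH:9]=[CH2:8]`. H8-C8 breaks here too, and H8-C10 forms. C8-C9 and C3-C5 rise to double bonds, and C9-C3 and C5-C4 drop to single bonds. C4-C1 also rises to a double bond, and C1-C10 drops to a single bond. In the product, `[CH2:8]=[CH:9]/[CH:3]=[CH:5]\[C:4](=[CH:1]/[CH3:10])OC(C)=O`, C4 still carries the ester oxygen and C10 is a methyl carbon.

B: One departure point at C8, then, and two receiving carbons. What would one expect from the structures alone?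

A: The forecaster reasoned that the shift across the longer chain would have the lower barrier. It argued that the larger transition state would let H8 sit above the chain. The forecaster thought that the one-five shift would turn C4 into a tetrahedral carbon and would cut the conjugated system into two pieces, a diene and a vinyl group. It reasoned that C4 would stay trigonal on the one-seven shift and that the vinyl carbon would be a cheap place to lose a double bond. The forecaster expected that the one-seven shift would lie below the other by a clear margin. Energies are given in electronic energy at ωB97M-V/def2-TZVP//B3LYP-D3(BJ)/def2-SVP in the gas phase and a barrier is counted from the reactant at its lowest located minimum, unless something else is named. The blind forecast that the one-seven hydrogen shift to EZ-alkenes path would have the lower barrier holds: the barrier in electronic energy above the reactant at its lowest located minimum at ωB97M-V/def2-TZVP//B3LYP-D3(BJ)/def2-SVP in the gas phase on the one-seven hydrogen shift to EZ-alkenes path, 28.2 kcal/mol, is lower than that on the one-five hydrogen shift to Z-alkene path, 40.5 kcal/mol. As to the gap between the two, the blind forecast of 11.0 kcal/mol for the gap by which the one-seven hydrogen shift to EZ-alkenes path would lie below the other, both barriers taken in electronic energy above the reactant at its lowest located minimum at ωB97M-V/def2-TZVP//B3LYP-D3(BJ)/def2-SVP in the gas phase, came out 1.3 kcal/mol too small, which counts as a hit.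

B: Where does H8 stand at each saddle point?

A: By bond order is meant the Wiberg bond order in the IAO basis, at B3LYP-D3(BJ)/def2-SVP. Start with C4 receiving H8: the calculation finds lengths of 1.46 Å for H8-C4 and 1.41 Å for H8-C8 at the transition state of the one-five hydrogen shift to Z-alkene path. There, H8-C4 has made 47% of its change in bond order, and H8-C8 has made 52% of its change in bond order.

B: And with C10 receiving it?

A: The saddle point has lengths of 1.36 Å for H8-C10 and 1.38 Å for H8-C8 at the transition state of the one-seven hydrogen shift to EZ-alkenes path. In that structure H8-C10 has made 49% of its change in bond order, and H8-C8 has made 52% of its change in bond order.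

B: Which path comes out in front, and by what margin?

A: The one-seven hydrogen shift to EZ-alkenes path is favoured over the one-five hydrogen shift to Z-alkene path, of the paths computed. On the margin, the barrier in electronic energy above the reactant at its lowest located minimum at ωB97M-V/def2-TZVP//B3LYP-D3(BJ)/def2-SVP in the gas phase of the one-seven hydrogen shift to EZ-alkenes path lies 12.3 kcal/mol below that of the one-five hydrogen shift to Z-alkene path.

B: Where do the two saddle points sit along their paths?

A: The transition state is central in both paths.

B: And the two bonds to H8, taken one against the other?

A: At the transition state of the one-five hydrogen shift to Z-alkene path, H8-C8 and H8-C4 are about equally far along, and H8-C8 and H8-C10 are about equally far along at the transition state of the one-seven hydrogen shift to EZ-alkenes path. Set side by side, the share of its change in bond order that H8-C8 has made at the transition state of the one-five hydrogen shift to Z-alkene path, 52%, and that at the transition state of the one-seven hydrogen shift to EZ-alkenes path, 52%, are about the same.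

B: What about the far end of each path, the products?

A: The reaction energy in electronic energy between the reactant and the product, each at its lowest located minimum at ωB97M-V/def2-TZVP//B3LYP-D3(BJ)/def2-SVP in the gas phase on the one-five hydrogen shift to Z-alkene path, 3.9 kcal/mol, is higher than that on the one-seven hydrogen shift to EZ-alkenes path, 0.5 kcal/mol.

B: And how do the two barriers look at the method used for the geometries?

A: The barrier in electronic energy above the reactant at its lowest located minimum at B3LYP-D3(BJ)/def2-SVP in the gas phase on the one-seven hydrogen shift to EZ-alkenes path, 22.8 kcal/mol, is lower than that on the one-five hydrogen shift to Z-alkene path, 39.6 kcal/mol.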